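Reading the groups off the drawing, `C/[N+:7]([O-:3])=[CH:9]/C1CC1.FC(F)(F)C[C:6]#[CH:5]>>C[N:7]1[O:3][CH:5]=[C:6](CC(F)(F)F)[C@H:9]1C1CC1`, the carbon end of the first molecule, C9, carries a cyclopropyl group and one hydrogen. C9 is double-bonded to N7, which carries a methyl group and a formal positive charge. O3 sits on that nitrogen and carries the formal negative charge. This first molecule is a nitrone, uncharged overall. The second molecule is a terminal alkyne. Its end carbon C5 bears one hydrogen, and its inner carbon C6 bears a methylene group that leads on to a trifluoromethyl group. The two ends of the nitrone reach across to the two alkyne carbons. In the same step, C9-C6 forms between the carbon end of the nitrone and the inner alkyne carbon, and O3-C5 forms between the oxygen and the end alkyne carbon. C9-N7 drops to a single bond, and C6-C5 drops to a double bond. The new ring of the product has five atoms, with nitrogen and oxygen side by side. In that ring N7 and O3 have lost their formal charges, and C9 is a stereocentre, drawn with one fixed configuration.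

For this reaction's class there is a card (the numbers of one class's reactions, counted together), made from 39 reactions that we computed ourselves; as drawn, each is a 1,3-dipolar cycloaddition of a nitrone to an alkyne; all of them pair a nitrone with a terminal alkyne; for each the path counted is the one that bonds the substituted carbon of the alkyne to the carbon end of the dipole. The level is ωB97M-V/def2-TZVP//B3LYP-D3(BJ)/def2-SVP in the gas phase, the energies are electronic, and a barrier counts from the separated molecules. Eight of ten barriers of the card lie between 9.1 kcal/mol and 13.7 kcal/mol; the median is 11.8 kcal/mol. The card's test on itself: each member is left out in turn and given the median of the others; the mean absolute error is 1.8 kcal/mol, and 62% of the estimates lie within two kcal/mol. The card's estimate for this reaction, made without it, comes to 11.6 kcal/mol. 12.2 kcal/mol is the barrier from this reaction's own calculation. That lies inside the span of the card's middle eight tenths. The estimate stands 0.6 kcal/mol too low, which is smaller than the 1.8 kcal/mol that the card errs by on the mean. At the saddle point, C9-C6 spans 2.16 Å to 2.26 Å over the card's middle eight tenths, is estimated at 2.22 Å and calculated at 2.31 Å; O3-C5 spans 1.98 Å to 2.12 Å over the card's middle eight tenths, is estimated at 2.08 Å and calculated at 2.02 Å.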